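Which bonds between the labelled atoms have to be made and broken in `C[C:9](=[O:2])[CH-:8][N+:7]#[C:5]C1CCC1>>C[c:9]1[o:2][c:5](C2CCC2)[n:7][cH:8]1`, and is C5-O2 among them? The step drawn here, read from left to right, is a ring closure of a C-acyl nitrile ylide to an oxazole. C5-O2 is the one bond to be made, and no bond has to be broken.

What stands at the atoms of the open chain? In the reactant, C9 carries a methyl group and a double bond to O2. C9 is joined to C8, a carbon with one hydrogen and a formal negative charge. C8 is joined to N7, which has a formal positive charge and a triple bond to C5. C5 carries the cyclobutyl ring.

What happens to the bonds of the chain? C9-O2 drops to a single bond. C8-C9 rises to a double bond. C5-N7 becomes a double bond.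

What is new in the product `C[c:9]1[cH:8][n:7][c:5](C2CCC2)[o:2]1`? The bond C5-O2 closes a five-membered ring, the oxazole. C5 now bears O2 beside N7 and the cyclobutyl ring, and the formal charges are gone.

Barriers from the reactant at its lowest located minimum, in electronic energy, in the gas phase, on geometries optimised at B3LYP-D3(BJ)/def2-SVP. The barrier of this step: 2.7 kcal/mol at M06-2X/def2-TZVP; 1.6 kcal/mol at ωB97M-V/def2-TZVP; the move, -1.1 kcal/mol. Computed alike, 53 steps of its class show a median move of -1.9 kcal/mol; eight of ten moves range from -3.2 kcal/mol to -1.3 kcal/mol: this step lies over the upper end of that span. The barrier at ωB97M-V/def2-TZVP of a next step computed alike is estimated by its barrier at M06-2X/def2-TZVP with the class's median added, give or take 1.3 kcal/mol: in the class itself that held for eight of ten or more of the steps. If nothing is added, this step's barrier at M06-2X/def2-TZVP is 1.1 kcal/mol off the one at ωB97M-V/def2-TZVP; the sum comes to 0.8 kcal/mol with the median, 0.8 kcal/mol away: within the allowance; the allowance is the longer of the span's two sides from the median, so a step beyond the end nearer the median can still lie within the allowance. This step is one of the 53 steps counted.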